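I start at the reactant end of the path, and I write the whole change down at once: `O=[C:6](O)[CH2:1][CH:7]=[N+:5]=[N-:2]>>O=[C:6](O)/[N:2]=[N:5]\[CH:7]=[CH2:1]`. Now I read the left side. C6 is the carboxyl carbon, with its two oxygens. It is bonded to C1, a methylene carbon. C1 is bonded to C7, which carries one hydrogen. C7 is double-bonded to N5, and N5 is double-bonded to the terminal nitrogen N2. N5 has the formal plus charge and N2 the formal minus. That is a diazo group at one end of a short chain and a carboxylic acid group at the other.

Now the right side. C6 sits on N2. N2 is double-bonded to N5. N5 is singly bonded to C7. C7 is double-bonded to C1, which is now a methylene end. The formal charges are gone.

I do the bookkeeping. C6-N2 forms. C6-C1 breaks. So one bond is made and one is lost, and the carboxyl group has moved from C1 to N2. C7-C1 rises to a double bond. C7-N5 drops to a single bond. N2-N5 is drawn double on both sides, and I leave it there. The reacting atoms are C6, C1, C7, N5 and N2, and in the calculation they form a ring of five atoms at the transition state.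

What is open? How high is the barrier? Where on the path does the transition state lie? Where does the right side stand in energy against the left? Do the forming bond and the breaking bond change together or one after the other? I take these along the path.

I fix my terms. Unless something else is named, an energy here is an electronic energy at B3LYP-D3(BJ)/def2-SVP in the gas phase, and a barrier is counted from the minimum at the reactant end of the path. By bond order is meant the Wiberg bond order in the IAO basis, by charge the IAO charge.

At C6 I watch two distances, the one to N2 and the one to C1. 27% into the stretch of the path in which the bonds change, the electronic energy at B3LYP-D3(BJ)/def2-SVP in the gas phase stands at 54.2 kcal/mol above the minimum at the reactant end of the path; C6-N2 is 2.19 Å long (bond order 0.21), C6-C1 is 1.95 Å long (0.65).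

Next I look for the top of the climb. Where is it? The transition state comes at 39% of the stretch of the path in which the bonds change. Judged by how far the bond changes have come, the transition state is central. Now its height. The calculation gives a barrier of 58.6 kcal/mol in electronic energy above the minimum at the reactant end of the path at B3LYP-D3(BJ)/def2-SVP in the gas phase. Beside it stands a barrier of 60.0 kcal/mol in electronic energy above the minimum at the reactant end of the path at ωB97M-V/def2-TZVP//B3LYP-D3(BJ)/def2-SVP in the gas phase.

Past the top, I go back to the same two distances at C6. 50% into the stretch of the path in which the bonds change, the electronic energy at B3LYP-D3(BJ)/def2-SVP in the gas phase stands at 55.5 kcal/mol above the minimum at the reactant end of the path; C6-N2 is 1.98 Å long (bond order 0.54), C6-C1 is 2.19 Å long (0.25). At 50% of that stretch the path is not yet at its end: the energy there lies 35.0 kcal/mol above the minimum at the product end of the path. The calculation finds a reaction energy in electronic energy between the minima at the two ends of the path at B3LYP-D3(BJ)/def2-SVP in the gas phase that comes to 20.5 kcal/mol.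

Do the two bonds at C6 change together or one after the other? C6-C1 reaches half of its change at 37% of the stretch of the path in which the bonds change, and C6-N2 reaches half of its change at 47% of that stretch. How many stages does the path have? The path runs in one stage.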